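Question: how high is the barrier for the ring closure between `C=CC[N+](=C)[O-]` and `C=CC(F)(F)C(F)(F)F`, and from which zero, at which level and in which medium is it quoted?

Start from the structures as drawn. In `C=CC[N+:7](=[CH2:9])[O-:2]` the nitrogen N7 carries a formal positive charge, an allyl group, a double bond to the unsubstituted methylene carbon C9, and the negatively charged oxygen O2. In `FC(F)(F)C(F)(F)[CH:6]=[CH2:5]` the double bond C5-C6 has a bare methylene end, C5, while C6 bears the pentafluoroethyl group. The product `C=CC[N:7]1[CH2:9][CH2:5][C@@H:6](C(F)(F)C(F)(F)F)[O:2]1` is a saturated ring of five atoms. C9-C5 forms and O2-C6 forms, C9-N7 drops to a single bond, and C5-C6 drops to a single bond. The fluorinated group ends up on the ring carbon next to oxygen. The reacting atoms form a ring of five atoms at the transition state, in the endo arrangement.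

The forecaster reasoned that the fluorinated group pulls electron density out of the alkene and brings its frontier orbitals closer to those of the partner. It reasoned that this should ease the addition somewhat compared with a plain alkene. The forecaster thought that the unsubstituted C9 would meet little hindrance where the new carbon-carbon bond is made. For the reaction energy, the forecaster argued that trading pi bonds for two sigma bonds in a five-membered ring should release considerable energy.

Now the convention: what follows is electronic energy at ωB97M-V/def2-TZVP on geometries from B3LYP-D3(BJ)/def2-SVP in the gas phase wherever nothing else is named, with each barrier counted from the separated molecules. For this addition the calculation finds a barrier of 10.1 kcal/mol in electronic energy above the separated molecules at ωB97M-V/def2-TZVP//B3LYP-D3(BJ)/def2-SVP in the gas phase. The blind forecast of 15.0 kcal/mol for the barrier in electronic energy above the separated molecules at ωB97M-V/def2-TZVP//B3LYP-D3(BJ)/def2-SVP in the gas phase lies 4.9 kcal/mol over the calculated value. The product side closes the balance with a reaction energy in electronic energy between the separate, relaxed molecules of the two sides at ωB97M-V/def2-TZVP//B3LYP-D3(BJ)/def2-SVP in the gas phase that comes to -36.6 kcal/mol. On the energy of reaction, the blind forecast of -30.0 kcal/mol for the reaction energy in electronic energy between the separate, relaxed molecules of the two sides at ωB97M-V/def2-TZVP//B3LYP-D3(BJ)/def2-SVP in the gas phase lies 6.6 kcal/mol over the calculated value.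

Next, the starting point of the count. The two partners form a complex on the way to the saddle point, and from that zero the same saddle point has a barrier of 15.0 kcal/mol in electronic energy above the complex of the two partners at ωB97M-V/def2-TZVP//B3LYP-D3(BJ)/def2-SVP in the gas phase. At the level of the geometries, counted from the complex of the two partners the barrier in electronic energy at B3LYP-D3(BJ)/def2-SVP in the gas phase is 7.8 kcal/mol higher than counted from the separated molecules. The depth of the complex is no sharp number here: in a double-zeta basis close partners borrow each other's basis functions, and that lowers both the complex and the transition state by a few kcal/mol against the separated molecules.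

Then the level of theory, with the geometries kept fixed: on the geometries optimised at B3LYP-D3(BJ)/def2-SVP, the saddle point's and those of the minima on both sides, the barrier in electronic energy above the separated molecules in the gas phase comes to 2.6 kcal/mol at B3LYP-D3(BJ)/def2-SVP, 9.9 kcal/mol at B3LYP/6-31G(d), 3.6 kcal/mol at M06-2X/6-31G(d), 9.7 kcal/mol at ωB97X-D/6-311+G(d,p) and 10.1 kcal/mol at ωB97M-V/def2-TZVP. Two of the shifts are stated directly. First, going from B3LYP-D3(BJ)/def2-SVP to B3LYP/6-31G(d)//B3LYP-D3(BJ)/def2-SVP, in electronic energy in the gas phase, raises the barrier, counted from the separated molecules, by 7.3 kcal/mol. Likewise, going from B3LYP-D3(BJ)/def2-SVP to ωB97X-D/6-311+G(d,p)//B3LYP-D3(BJ)/def2-SVP, in electronic energy in the gas phase, raises the barrier, counted from the separated molecules, by 7.2 kcal/mol.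

Finally the medium. For toluene, going from the gas phase to a conductor-like polarizable continuum model of toluene at B3LYP-D3(BJ)/def2-SVP, in electronic energy, raises the barrier, counted from the separated molecules, by 1.6 kcal/mol. For acetonitrile there are two models: going from the gas phase to a conductor-like polarizable continuum model of acetonitrile at B3LYP-D3(BJ)/def2-SVP, in electronic energy, raises the barrier, counted from the separated molecules, by 3.0 kcal/mol, and going from the gas phase to the SMD (solvation model based on density) continuum model of acetonitrile at B3LYP-D3(BJ)/def2-SVP, in electronic energy, raises the barrier, counted from the separated molecules, by 1.8 kcal/mol.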